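At the reactant end of the path every bond is still as drawn in the two reactants, and the reaction reads `C[CH:6]=[N+:3]=[N-:8].C[C:1]#[C:4]CO>>C[C@@H:6]1[N:3]=[N:8][C:1](C)=[C:4]1CO`. As drawn, from left to right, this step is a 1,3-dipolar cycloaddition of a diazo compound to an alkyne. In the diazo compound `C[CH:6]=[N+:3]=[N-:8]`, C6 carries a methyl group and one hydrogen and is double-bonded to N3, the central nitrogen with the formal positive charge; N3 is double-bonded in turn to the terminal N8, which has the formal negative charge. In the alkyne `C[C:1]#[C:4]CO`, C1 carries a methyl group, C4 carries a hydroxymethyl group, and the two are joined by a triple bond. The product is drawn as `C[C@@H:6]1[N:3]=[N:8][C:1](C)=[C:4]1CO`. There C6 is joined to C4 and N8 is joined to C1, so a ring of five atoms closes: C6, N3, N8, C1 and C4. Two bonds form, C6-C4 and N8-C1. C6-N3 drops to a single bond, and C4-C1 is drawn double in the product and triple in the alkyne. N3-N8 is drawn double on both sides. C1 keeps its methyl group, C4 its hydroxymethyl group, and C6 its methyl group and hydrogen; the product carries no formal charges, and C6 bears four different groups, with one configuration drawn.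

What follows is electronic energy at B3LYP-D3(BJ)/def2-SVP in the gas phase, with each barrier counted from the complex of the two partners, wherever nothing else is named. Throughout, by bond order is meant the Wiberg bond order in the IAO basis. The atoms to look at along the path are C6 and C4 on one side and N8 and C1 on the other. At 26% of the stretch of the path in which the bonds change, the electronic energy at B3LYP-D3(BJ)/def2-SVP in the gas phase is 16.5 kcal/mol above the complex of the two partners, with C6-C4 at 2.35 Å (bond order 0.21), N8-C1 at 2.38 Å (0.18). Where does the transition state lie? The transition state lies at 32% of the stretch of the path in which the bonds change. How high is it? The computed climb comes out as a 16.9 kcal/mol barrier above the complex of the two partners, in electronic energy at B3LYP-D3(BJ)/def2-SVP in the gas phase, beside an 18.7 kcal/mol barrier above the complex of the two partners, in electronic energy at ωB97M-V/def2-TZVP//B3LYP-D3(BJ)/def2-SVP in the gas phase. How far have the two forming bonds come at the transition state? The two forming bonds have made 26% of their change in bond order at the transition state, on average: by that measure (under 40% early, over 60% late) it is early; where it lies on the way, in per cent of the stretch, is another measure. The path has a single stage. C6-C4 and N8-C1 are again the bonds to look at. At 50% of the stretch of the path in which the bonds change, the electronic energy at B3LYP-D3(BJ)/def2-SVP in the gas phase is 11.8 kcal/mol above the complex of the two partners, with C6-C4 at 2.06 Å (bond order 0.55), N8-C1 at 2.13 Å (0.47). The point at 50% of that stretch is not the path's end: its energy stands 63.3 kcal/mol above the minimum at the product end of the path. The calculation gives a reaction energy of -51.5 kcal/mol between the minima at the two ends of the path, in electronic energy at B3LYP-D3(BJ)/def2-SVP in the gas phase.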